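On seeing `C[O:9][CH:3](O)[C:8](C)(C)[C:4]#N`, the forecaster pictured a methoxy group handed across the molecule from the hemiacetal carbon to the cyano carbon. As drawn, C3-O9 breaks, C8-C4 breaks and O9-C4 forms. What is left is the enol `C[C:8](C)=[CH:3]O` beside `C[O:9][C:4]#N`. The reacting atoms O9, C3, C8 and C4 form a ring of four atoms at the transition state.

How high should the barrier be? The forecaster reasoned that O9 would have to approach the linear cyano carbon almost sideways while its old bond was already stretching. It thought the hydroxyl group on C3 could support positive character there as O9 departs, and it thought the two methyl groups on C8 could support the incipient double bond. To the forecaster this help would not make up for a four-centre exchange of sigma bonds, so it expected a barrier of the size usual for uncatalysed exchanges of that kind.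

How long should the breaking bonds be? The forecaster argued that the new carbon-oxygen bond would gain strength only once C4 had rehybridised away from C8, so that bond breaking should run deep at the saddle point. It expected the carbon-carbon bond to be the more stretched of the two, because the forecaster thought it starts out longer and would have to stretch further before the cyanate fragment appears.

Where on the path should the saddle point lie? The forecaster pictured both old bonds as roughly midway to broken and the new one as roughly midway to made, so it expected a central transition state.

Now the geometry. The optimised reactant has a C3-O9 distance of 1.40 Å at the reactant end of the path, and the saddle point shows a C3-O9 distance of 2.00 Å at the transition state. For this bond, the forecast of 1.95 Å for C3-O9 came out 0.05 Å too short, which counts as a hit.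

The carbon-carbon bond comes next. It starts with a C8-C4 distance of 1.47 Å at the reactant end of the path and reaches a C8-C4 distance of 1.59 Å at the transition state. The forecast of 2.05 Å for C8-C4 came out 0.46 Å too long.

The third bond of the exchange is the new one. The computed structure has an O9-C4 distance of 1.54 Å, against an O9-C4 distance of 1.28 Å at the product end of the path.

How is the motion over the saddle point shared out? The structure has a single imaginary frequency of 442i cm-1. In that mode C3-O9 makes up 45% of the stretching of the three forming and breaking bonds in the imaginary mode, O9-C4 makes up 43% of the stretching of the three forming and breaking bonds in the imaginary mode, and C8-C4 makes up 12% of the stretching of the three forming and breaking bonds in the imaginary mode.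

How far has each bond come? Here bond orders are Wiberg bond orders in the IAO basis and charges are IAO charges. By that count C3-O9 has covered 64% of the way to its product bond order at the transition state, O9-C4 has covered 56% of the way to its product bond order, and C8-C4 has covered 22% of the way to its product bond order. C8-C4 thus falls short of the roughly midway point that the forecaster pictured for it. In the same terms, the bond order of C3-O9 at the transition state, 0.35, is smaller than that of C8-C4, 0.79. As for the sequence, along the path C3-O9 changes before C8-C4, and along the path O9-C4 changes before C8-C4. Along the path the bonds change in one stage.

What does this say about the place of the saddle point? Over the set, the three forming and breaking bonds have made 47% of their change in bond order on average at the transition state. On that question, the blind forecast that the transition state would be central holds: the transition state is central.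

The energies remain. A word on conventions: energies are given in electronic energy at B3LYP-D3(BJ)/def2-SVP in the gas phase, unless something else is named, and a barrier is counted from the minimum at the reactant end of the path. The products lie at a reaction energy in electronic energy between the minima at the two ends of the path at B3LYP-D3(BJ)/def2-SVP in the gas phase that comes to 27.0 kcal/mol. The calculation finds a barrier of 68.1 kcal/mol in electronic energy above the minimum at the reactant end of the path at B3LYP-D3(BJ)/def2-SVP in the gas phase. Set against this, the blind forecast of 60.0 kcal/mol for the barrier in electronic energy above the minimum at the reactant end of the path at B3LYP-D3(BJ)/def2-SVP in the gas phase came out 8.1 kcal/mol too low.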